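How high is the barrier in this step, and what does its transition state look like?

Take the forecaster's first thought on seeing the structures: everything should come down to what leaves and what moves. Here is the drawing it looked at: `COc1ccc(C[CH2:4][C:1](=O)[CH:3]=[N+:9]=[N-:6])cc1>>COc1ccc(C[CH2:4][CH:3]=[C:1]=O)cc1.[N:9]#[N:6]`. As drawn, from left to right, this step is a Wolff rearrangement.

Let us read the drawing together. On the left, C1 is the carbonyl carbon and C3 is the diazo carbon, which carries one hydrogen. C4 is the methylene carbon joined to C1, and a short chain links it to the methoxyphenyl ring. Three drawn bonds change: C3-N9 breaks, C4-C1 breaks and C4-C3 forms. On the right, N9 and N6 have left as dinitrogen, and C1 and C3 belong to a ketene.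

Now follow the forecaster's reasoning. The forecaster reasoned that release of very stable dinitrogen should make the step strongly downhill. It expected C4, a primary alkyl carbon, to migrate readily enough. The forecaster judged the methoxyphenyl ring too remote to give C3 direct help. It reasoned that the carbonyl oxygen should help by taking up the electron pair left on C3. The forecaster assumed that the hydrogen on C3 would allow a fairly tight transition state. From these points the forecaster inferred a definite free-energy barrier.

The forecaster expected the loss of dinitrogen to run ahead of the alkyl shift. It reasoned that C3-N9 should be strongly stretched at the transition state, with the nitrogen fragment close to a departing molecule. It expected C4-C1 to be stretched but still clearly bonding, and it expected the C4-C3 contact to be only partly formed. The forecaster concluded that the transition state would be central. It reasoned that substantial bond breaking, a new bond only partly made and a strongly exergonic step should point that way.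

Now you can set all of that beside the calculation. Energies are given in free energy (harmonic, 1 atm) at ωB97M-V/def2-TZVP//B3LYP-D3(BJ)/def2-SVP in the gas phase, unless something else is named, and a barrier is counted from the reactant at its lowest located minimum. For the overall step, the calculation gives a reaction energy in free energy (harmonic, 1 atm) between the separate, relaxed molecules of the two sides at ωB97M-V/def2-TZVP//B3LYP-D3(BJ)/def2-SVP in the gas phase that comes to -44.4 kcal/mol. The climb itself comes out as a barrier in free energy (harmonic, 1 atm) above the reactant at its lowest located minimum at ωB97M-V/def2-TZVP//B3LYP-D3(BJ)/def2-SVP in the gas phase that comes to 29.0 kcal/mol. The blind forecast of 27.0 kcal/mol for the barrier in free energy (harmonic, 1 atm) above the reactant at its lowest located minimum at ωB97M-V/def2-TZVP//B3LYP-D3(BJ)/def2-SVP in the gas phase was 2.0 kcal/mol too low, which counts as a hit.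

Next come the geometries, and we can start with the bond to nitrogen. The optimised structures have C3-N9 at 1.31 Å at the reactant end of the path and C3-N9 at 2.17 Å at the transition state. The forecast of 2.05 Å for C3-N9 was 0.12 Å too short, which counts as a hit.

The migrating carbon's old bond is the next one to look at, with C4-C1 at 1.52 Å at the reactant end of the path and C4-C1 at 1.60 Å at the transition state. The forecast of 1.75 Å for C4-C1 was 0.15 Å too long, which counts as a hit.

The forming bond shows C4-C3 at 2.23 Å, against C4-C3 at 1.51 Å at the product end of the path.

To judge how far each bond has come, we need one definition. By bond order is meant the Wiberg bond order in the IAO basis, by charge the IAO charge, at B3LYP-D3(BJ)/def2-SVP. The computed transition state has a C3-N9 bond order of 0.22 at the transition state and a C4-C1 bond order of 0.80. C3-N9 has covered 83% of the way to its product bond order. For the two carbon-carbon bonds, C4-C1 has covered 18% of the way to its product bond order, and C4-C3 has covered 18% of the way to its product bond order. On average the three forming and breaking bonds stand at 40% of their change in bond order. On N9 the calculation has a charge of 0.26 e on N9 at the reactant end of the path and a charge of 0.05 e on N9 at the transition state.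

That brings us to the look of the transition state as a whole. The path runs in one stage. The blind forecast that the transition state would be central does not hold: this is an early transition state.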